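`CC/[CH:8]=[CH:1]/[CH2:3][O:6][C:9](C(Cl)(Cl)Cl)=[NH:7]`

An ethyl group sits on C8, one end of the double bond that C8 shares with C1. The other end, C1, carries the methylene carbon C3, which is bonded to O6. O6 sits on C9, and C9 bears a trichloromethyl group and a double bond to the nitrogen N7, which carries one hydrogen. The step as drawn is `CC/[CH:8]=[CH:1]/[CH2:3][O:6][C:9](C(Cl)(Cl)Cl)=[NH:7]>>CC[C@@H:8]([CH:1]=[CH2:3])[NH:7][C:9](C(Cl)(Cl)Cl)=[O:6]`. N7-C8 forms and O6-C3 breaks. In the drawing C3-C1 also rises to a double bond and C1-C8 drops to a single bond, while C9-O6 rises to a double bond and N7-C9 drops to a single bond. As drawn, from left to right, this step is a [3,3]-sigmatropic rearrangement of an allylic imidate to an amide (the Overman type).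

The forecaster reasoned that the trichloromethyl group would make O6 a better leaving group. It expected O6-C3 to loosen ahead of the forming of N7-C8. The forecaster argued that N7 would have to reach a secondary carbon bearing the ethyl group, so N7-C8 should lag slightly. The forecaster pictured a single cyclic event with a large driving force, so the transition state should sit near the middle of the path. It expected one stage from imidate to amide. The forecaster judged the barrier height from the type of step alone.

Here the level is B3LYP-D3(BJ)/def2-SVP in the gas phase, energies are told in electronic energy and a barrier is measured from the minimum at the reactant end of the path, save where something else is named. By bond order is meant the Wiberg bond order in the IAO basis, by charge the IAO charge. The bonds to look at are N7-C8 and O6-C3. 27% of the way along the stretch of the path in which the bonds change, the electronic energy at B3LYP-D3(BJ)/def2-SVP in the gas phase lies 26.1 kcal/mol above the minimum at the reactant end of the path; N7-C8 measures 2.35 Å (bond order 0.14), O6-C3 measures 1.81 Å (0.56).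

Where does the transition state lie? The transition state is reached at 41% of the stretch of the path in which the bonds change. The blind forecast that the transition state would be central holds: at the transition state the two forming and breaking bonds stand, on average, at 43% of their change in bond order; under 40% counts as early and over 60% as late, so it is central; the per cent of the stretch measures something else, the place on the way. In the calculation, the six atoms of the ring in which the bonds form and break lie at the saddle point roughly as in the chair form of cyclohexane.

How high does the saddle point stand? The calculation gives a barrier that comes to 34.1 kcal/mol above the minimum at the reactant end of the path, in electronic energy at ωB97M-V/def2-TZVP//B3LYP-D3(BJ)/def2-SVP in the gas phase. Beside it stands a barrier that comes to 28.1 kcal/mol above the minimum at the reactant end of the path, in electronic energy at B3LYP-D3(BJ)/def2-SVP in the gas phase. For the height, the blind forecast of 25.0 kcal/mol for the barrier in electronic energy above the minimum at the reactant end of the path at B3LYP-D3(BJ)/def2-SVP in the gas phase was 3.1 kcal/mol too low.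

Do N7-C8 and O6-C3 change together or one after the other? The blind forecast that O6-C3 would change before N7-C8 along the path holds: along the path N7-C8 lags behind O6-C3. O6-C3 has made half of its change by 36% of the stretch of the path in which the bonds change, and N7-C8 has made half of its change by 58% of that stretch. As to the course of the change, the blind forecast that the path would run in one stage holds: along the path the bonds change in one stage.

The same two bonds, N7-C8 and O6-C3, come into view once more past the saddle point. 51% of the way along the stretch of the path in which the bonds change, the electronic energy at B3LYP-D3(BJ)/def2-SVP in the gas phase lies 27.2 kcal/mol above the minimum at the reactant end of the path; N7-C8 measures 2.13 Å (bond order 0.39), O6-C3 measures 2.08 Å (0.25). From the point at 51% of that stretch the energy has 45.0 kcal/mol yet to fall to the minimum at the product end of the path. The step carries a -17.8 kcal/mol reaction energy between the minima at the two ends of the path, in electronic energy at B3LYP-D3(BJ)/def2-SVP in the gas phase.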